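What happens to the bonds in `Clc1ccc([C:8]#[N+:6][S-:2])cc1.C[C:1]#[C:3]C(F)(F)F>>C[c:1]1[c:8](-c2ccc(Cl)cc2)[n:6][s:2][c:3]1C(F)(F)F`, and how high is the barrier of this step?

Two bonds have to be made, C8-C1 and S2-C3, and no bond has to be broken outright: C8-N6 and C1-C3 each stand as a triple bond in the reactants and each stands as a ring bond in the product. The structures show where these atoms come from. In `[S-:2][N+:6]#[C:8]c1ccc(Cl)cc1` a three-atom chain runs from C8 through N6 to S2, with a formal plus charge on N6 and a formal minus charge on S2. C8 carries a benzene ring, and that ring has a chlorine at the position opposite C8. In `C[C:1]#[C:3]C(F)(F)F` the triple bond C1-C3 has a methyl group on C1 and a trifluoromethyl group on C3. Each molecule brings two ends to the reaction: C8 and S2 on one side, C1 and C3 on the other. Two pairings can be drawn from these ends. One joins C8 to the methyl-bearing carbon and S2 to the trifluoromethyl-bearing carbon; the other swaps them. The product as drawn is `C[c:1]1[c:8](-c2ccc(Cl)cc2)[n:6][s:2][c:3]1C(F)(F)F`, and it carries the first pairing. It has a five-membered ring. Going round that ring one meets C1, C8, N6, S2 and C3, and C3 closes back onto C1. C1 keeps its methyl group, C8 its chlorophenyl group and C3 its trifluoromethyl group, while N6 and S2 carry no substituent. As drawn, N6 and S2 bear no formal charge in the product. What remains is the height of the barrier for making C8-C1 and S2-C3.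

No structure was relaxed in a solvent: each number there rests on single points at the gas-phase geometries and is set against the gas phase; energies are electronic, at B3LYP-D3(BJ)/def2-SVP, the barrier counted from the complex of the two partners; 0.5 kcal/mol or less counts as about the same. For this step the calculation finds a barrier of 15.9 kcal/mol in the gas phase. In the conductor-like model acetonitrile raises the barrier by 1.0 kcal/mol and toluene raises it by 0.5 kcal/mol: the second counts as about the same as in the gas phase. In SMD acetonitrile raises the barrier by 1.3 kcal/mol and toluene raises it by 1.0 kcal/mol. The conductor-like model and SMD lie within 0.5 kcal/mol of each other in the barrier, for each solvent. Charges are IAO charges. The labelled atoms as drawn are C8, N6 and S2 of the chain and C1 and C3 of the alkyne, and the bonds that change at them are the new bonds C8-C1 and S2-C3 and the two drawn triple bonds C8-N6 and C1-C3. The labelled atoms bear about as much charge, whatever its sign, at the transition state as at the reactant end of the path. Take 100 steps computed alike whose labelled atoms bear about as much charge, signs aside, at the transition state: acetonitrile in the conductor-like model lowers the barrier in 51 of them, leaves it about the same in 33 and raises it in 16; this step is among the 16 with the higher barrier; in SMD acetonitrile raises this step's barrier.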